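Which groups sit on the reacting atoms of `[CH:6]#[CH:2].C1CO[BH:1]O1>>C1CO[B:1]([CH:6]=[CH2:2])O1`? On the left stands the alkyne `[CH:6]#[CH:2]`. Its two carbons, C6 and C2, are alike as drawn: each carries one hydrogen and the triple bond to the other carbon, and neither bears a further group. The labels alone tell them apart.

What does the other molecule bring? It is the cyclic borane `[BH:1]1OCCO1`. The ring has five members: one boron, two oxygens and two methylene carbons. The oxygens are joined to the boron, and the methylene carbons are joined to each other. B1 carries the two ring oxygens and H1, and H1 is the one atom on B1 that stands outside the ring. B1 therefore has three neighbours in this molecule.

The step drawn here, read from left to right, is a hydroboration of an alkyne by a free monomeric borane, boron and hydrogen adding to one side over four centres.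

Which bonds change? C6-B1 forms, C2-H1 forms and B1-H1 breaks. That makes two bonds that form and one that breaks, all in the same step. B1 stands in two of these three bonds, and H1 stands in two of them as well. C6 and C2 each stand in one.

What does each reacting atom carry on the right? The product is `C1CO[B:1]([CH:6]=[CH2:2])O1`. C6 carries B1, its own hydrogen and the double bond to C2. C2 carries its own hydrogen, the former H1 and the same double bond, which makes it a methylene end. B1 carries C6 and the two ring oxygens, and it again has three neighbours.

What becomes of the rest of the drawing? The ring of the borane stands unchanged on both sides, with its two oxygens still on B1. C6-C2 is drawn triple in the alkyne and double in the product. The boron and H1 stand on different carbons of that bond, boron on C6 and the former H1 on C2. Every species is drawn without a formal charge.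

Where between these two ends does the saddle point lie, and where does that place this step among its like?

Counted from the complex of the two partners, the energies are electronic, at B3LYP-D3(BJ)/def2-SVP in the gas phase; how far a bond has come is measured by the share made of its change in Wiberg bond order from end to end of the path. The barrier comes to 38.1 kcal/mol, the reaction energy to -50.2 kcal/mol. The saddle point has C6-B1 at 1.78 Å (bond order 0.52), C2-H1 at 1.69 Å (bond order 0.18) and B1-H1 at 1.27 Å (bond order 0.65).

At the saddle point the three forming and breaking bonds have come 34% of their way on the mean; its class, 92 steps computed alike, has a median of 28%, with eight of ten from 21% to 34%: this step lies at the upper edge of that span, within a point of its end. Of these steps the half with a reaction energy of -48.9 kcal/mol or under has its saddle points at a median of 26%, the other half at 29%: 3 points apart, the more downhill half the less far along, but step by step the tie is weak (a correlation of +0.27 between reaction energy and progress; under +0.50): in this class the two halves do not part clearly; this step is of the more downhill half. Its class beside two others computed alike, in the order of their median reaction energies; each gives that median and the median of how far the bonds have come at the saddle points: this step's own class, 92 steps: -48.9 kcal/mol, 28%; 1,493 steps of the kind a 1,3-dipolar cycloaddition of a nitrile oxide to an alkene: -34.6 kcal/mol, 26%; 381 steps of the kind a [1,7]-sigmatropic hydrogen shift: -0.7 kcal/mol, 50%. In this step's class the bonds have come within 7 points of the class's median in eight of ten or more of the steps: so much to allow for on a next step of the class. At the more reliable ωB97M-V/def2-TZVP the median reaction energy for the 1,3-dipolar cycloaddition of a nitrile oxide to an alkene would be about -45 kcal/mol in place of -34.6 kcal/mol.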